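`CC(=O)[CH:1]=[N+:4]=[N-:3].C[N:9]=[CH2:8]`

Five atoms, C1, N4, N3, N9 and C8, make up the ring in which the bonds change. Any claim about this step has to start from the drawn reaction: `CC(=O)[CH:1]=[N+:4]=[N-:3].C[N:9]=[CH2:8]>>CC(=O)[C@H:1]1[N:4]=[N:3][N:9](C)[CH2:8]1`. As drawn, from left to right, this step is a 1,3-dipolar cycloaddition of a diazo compound to an imine. Two bonds form, C1-C8 and N3-N9. C1-N4 drops to a single bond, and C8-N9 drops to a single bond. The transition state is s-cis: the carbonyl group on C1 has its oxygen on the same side of its bond to C1 as the double bond C1-N4.

What does anyone mean, then, by the barrier of this step? Which kind of energy is being quoted, at which level, in which medium? And how far does the figure move when one of those choices moves? A sceptic asks for the convention before accepting any figure. What follows is electronic energy at ωB97M-V/def2-TZVP on geometries from B3LYP-D3(BJ)/def2-SVP in the gas phase wherever nothing else is named, with each barrier counted from the separated molecules. The calculation finds a 23.4 kcal/mol barrier in electronic energy above the separated molecules at ωB97M-V/def2-TZVP//B3LYP-D3(BJ)/def2-SVP in the gas phase.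

Is a bare electronic energy enough? The vibrations have to be brought in, starting with their zero-point energy. With that term the step shows a 25.1 kcal/mol barrier in electronic energy with zero-point energy above the separated molecules at ωB97M-V/def2-TZVP//B3LYP-D3(BJ)/def2-SVP in the gas phase. Next comes the enthalpy, with a 24.3 kcal/mol barrier in enthalpy above the separated molecules at ωB97M-V/def2-TZVP//B3LYP-D3(BJ)/def2-SVP in the gas phase. Free energy is the following question, and in its harmonic form the saddle point carries a 37.7 kcal/mol barrier in free energy (harmonic, 1 atm) above the separated molecules at ωB97M-V/def2-TZVP//B3LYP-D3(BJ)/def2-SVP in the gas phase. The harmonic treatment of soft vibrations deserves a question of its own. The treatment of low modes after Grimme gives each vibration an entropy between that of a harmonic oscillator and that of a free rotor, closer to the rotor the softer the vibration, while zero-point energy and enthalpy stay harmonic. So treated, the saddle point carries a 37.8 kcal/mol barrier in free energy (low modes after Grimme, 1 atm) above the separated molecules at ωB97M-V/def2-TZVP//B3LYP-D3(BJ)/def2-SVP in the gas phase. One choice remains open, the standard state. The harmonic treatment then yields a 35.8 kcal/mol barrier in free energy (harmonic, 1 M) above the separated molecules at ωB97M-V/def2-TZVP//B3LYP-D3(BJ)/def2-SVP in the gas phase. The low-mode treatment yields a 35.9 kcal/mol barrier in free energy (low modes after Grimme, 1 M) above the separated molecules at ωB97M-V/def2-TZVP//B3LYP-D3(BJ)/def2-SVP in the gas phase.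

Now keep the geometries and change the level: what happens to the electronic barrier? The barrier in electronic energy above the separated molecules in the gas phase, always with the saddle point and the minima on both sides as optimised at B3LYP-D3(BJ)/def2-SVP, comes to 19.8 kcal/mol at B3LYP-D3(BJ)/def2-SVP, 24.3 kcal/mol at B3LYP/6-31G(d), 22.5 kcal/mol at ωB97X-D/def2-SVP and 23.4 kcal/mol at ωB97M-V/def2-TZVP. How far does each alternative stand from the level of the geometries? Set against B3LYP-D3(BJ)/def2-SVP, B3LYP/6-31G(d)//B3LYP-D3(BJ)/def2-SVP raises the barrier, counted from the separated molecules, by 4.5 kcal/mol, both in electronic energy in the gas phase. In the same way, set against B3LYP-D3(BJ)/def2-SVP, ωB97X-D/def2-SVP//B3LYP-D3(BJ)/def2-SVP raises the barrier, counted from the separated molecules, by 2.7 kcal/mol, both in electronic energy in the gas phase.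

What of the medium? Two solvents enter, each through two continuum models. Going from the gas phase to a conductor-like polarizable continuum model of acetonitrile at B3LYP-D3(BJ)/def2-SVP, in electronic energy, moves the barrier, counted from the separated molecules, by 0.3 kcal/mol, which counts as about the same. A second model of the same solvent enters here: going from the gas phase to the SMD (solvation model based on density) continuum model of acetonitrile at B3LYP-D3(BJ)/def2-SVP, in electronic energy, lowers the barrier, counted from the separated molecules, by 1.2 kcal/mol. The other solvent is treated the same way: going from the gas phase to a conductor-like polarizable continuum model of toluene at B3LYP-D3(BJ)/def2-SVP, in electronic energy, moves the barrier, counted from the separated molecules, by 0.2 kcal/mol, which counts as about the same. Its second model completes the set: going from the gas phase to the SMD (solvation model based on density) continuum model of toluene at B3LYP-D3(BJ)/def2-SVP, in electronic energy, moves the barrier, counted from the separated molecules, by 0.5 kcal/mol, which counts as about the same.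

Where does the step lead? The path shows a reaction energy in electronic energy between the minima at the two ends of the path at B3LYP-D3(BJ)/def2-SVP in the gas phase that comes to -16.5 kcal/mol. The step ends with a reaction energy in electronic energy between the minima at the two ends of the path at ωB97M-V/def2-TZVP//B3LYP-D3(BJ)/def2-SVP in the gas phase that comes to -19.4 kcal/mol.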